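A forecaster looked at these structures: `[O-:5][C@@:4](CC1(C(=O)NCc2sc3ccccc3n2)Cc2ccccc2C1)(OC)[NH2+:8]CCC.[O:9]=[c:1]1[nH:2]cccc1>>c1cccc2c1CC(C[C@@:4](OC)([OH:5])[NH:8]CCC)(C(=O)NCc1nc3c(cccc3)s1)C2.[OH:9][c:1]1cccc[n:2]1`. The forecaster thought of a bridge: the pyridone should hand one proton to the substrate and take another from it. In kind, the step is a proton relay through 2-pyridone which converts a zwitterionic tetrahedral adduct into the neutral one.

What does the drawing itself fix? In the substrate N8 carries a positive charge and O5 a negative one, and both are bonded to C4. The pyridone holds H2 on N2 and offers O9 on C1. Two bonds form, O5-H2 and H8-O9, and two break, N8-H8 and N2-H2. In the products neither N8 nor O5 carries a charge. What must be known beyond that? Two things: how high the barrier is, and where the hydrogens stand at the saddle point.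

On the height, the forecaster reasoned that in the gas phase nothing would stabilise the separated charges, so the substrate should be very high in energy. The forecaster concluded that neutralising the charges should release far more energy than the pyridone spends on changing tautomer. A step that strongly downhill should have a very small barrier. The forecaster argued that thermal and zero-point corrections for the moving protons should shrink it further.

On the geometry, the forecaster reasoned that the charged O5 was the strongest driving force, so H2 should sit mostly on O5 at the saddle point. That O5-H2 bond should be only a little longer than a normal hydroxyl bond. The N8-H8 bond should be stretched moderately beyond its normal length, with O9 pulling on it.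

What kind of calculation stands behind the figures? OrbMol v2 (a neural network potential) produced structures and energies. Counting starts at the reactant-side minimum, in gas-phase free energy (low modes treated after Grimme, at 298 K and 1 atm); at the reactant end the molecules form a single complex.

How do the two sides compare? The computation returns a reaction energy of -2.3 kcal/mol from one end of the path to the other, the products staying together as one complex. At this level, and measured from complex to complex, the step is less downhill than the forecaster expected. And how high is the barrier? It comes out as a barrier of 1.5 kcal/mol. The blind guess of 3.0 kcal/mol for the barrier ended up 1.5 kcal/mol too high. Just one starting arrangement and conformer of the partners was followed.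

Where, then, does H2 stand? On the nitrogen side the optimised structures have N2-H2 at 1.04 Å in the path's first minimum and an N2-H2 distance of 1.34 Å in the transition structure. On the oxygen side they have an O5-H2 distance of 0.99 Å at the path's end and an O5-H2 distance of 1.16 Å at the transition state. The guess of 1.08 Å for O5-H2 came out 0.08 Å too short.

What about the oxygen that receives H8? O5-H2 at the saddle point, 1.16 Å, is shorter than H8-O9, 1.49 Å. The product has an H8-O9 separation of 1.00 Å in the path's last minimum.

Distances alone leave open how far each bond has changed, so a second measure is needed. Wiberg bond orders are those of GFN2-xTB. For the two bonds to H2 the calculation yields a bond order of 0.50 for O5-H2 at the saddle point and a bond order of 0.37 for N2-H2. For the two bonds to H8 it has a bond order of 0.19 for H8-O9 and a bond order of 0.70 for N8-H8. Away from the hydrogens, the same structure shows a bond order of 0.82 for C4-N8 and a bond order of 1.39 for O9-C1.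

One distance remains to be checked, the one on N8. Here the optimised structures have an N8-H8 separation of 1.04 Å at the path's reactant end and an N8-H8 distance of 1.10 Å in the transition state. The guess of 1.18 Å for N8-H8 came out 0.08 Å too long. The potential approximates ωB97M-V in def2-TZVPD. The energy of the saddle point was lowered by three tenths of a kcal/mol, a shift fitted to DFT on similar steps. A hydrogen bond that is not drawn joins a hydrogen on nitrogen of the substrate to O5 at the start.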